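You can start with the groups that sit on the reacting atoms, and all of them can be read straight from the drawing: `CC[NH+:6]([O-:7])[CH2:2]C>>CC[NH:6][O:7][CH2:2]C`. In this step a carbon-oxygen bond forms and a carbon-nitrogen bond breaks; the steps of its class, steps that start from one molecule, taken from a public data set and computed anew, all share this pattern of bonds between the same elements. In the steps of one class the same bonds change and the same ones share an atom; the members have at most 10 non-hydrogen atoms.

What do you see on the reacting atoms of `CC[NH+:6]([O-:7])[CH2:2]C`? N6 carries four substituents: a hydrogen, O7 and two ethyl groups, and it bears the formal positive charge. O7 is bonded to N6 alone and bears the formal negative charge, so the molecule as a whole is neutral. C2 is the methylene carbon of one of those ethyl groups: it holds two hydrogens and a methyl group, and its remaining bond goes to N6.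

Which atoms take part, then? You have a chain of three neighbours, C2, N6 and O7, with N6 in the middle. C2-N6 breaks and C2-O7 forms, so the ethyl group that contains C2 passes from the nitrogen to the oxygen bonded to it. And what is new in `CC[NH:6][O:7][CH2:2]C`? The new bond is C2-O7: O7 now bears two bonds, one to N6 and one to C2, N6 bears three, and both formal charges are gone.

The geometries come from B3LYP-D3(BJ)/def2-SVP; the barriers, electronic energies in the gas phase, count from the minimum at the reactant end of the path. From M06-2X/def2-TZVP to ωB97M-V/def2-TZVP this step's barrier goes from 66.3 kcal/mol to 63.6 kcal/mol: by -2.7 kcal/mol. In its class, 145 steps computed alike, the same change comes to -2.1 kcal/mol in the median and to between -3.2 kcal/mol and +0.1 kcal/mol in eight of ten: this step lies inside that span. Here the allowance outweighs the class's median move, -2.1 kcal/mol; for a next step computed alike expect the barrier at ωB97M-V/def2-TZVP within 2.2 kcal/mol of its barrier at M06-2X/def2-TZVP plus the class's median: in the class itself that held for eight of ten or more of the steps. For this step the sum of 66.3 kcal/mol and the median is 64.2 kcal/mol; the barrier at ωB97M-V/def2-TZVP is 63.6 kcal/mol, 0.6 kcal/mol away, within the allowance; without the median the distance is 2.7 kcal/mol. This step is one of the 145 steps counted.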